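At the reactant end no bond has started to change, and the drawing is all a sceptic may trust: `[CH2:2]=[N+:4]=[N-:6].CC(C)[C:8]#[CH:1]>>CC(C)[C:8]1=[CH:1][N:6]=[N:4][CH2:2]1`. The step drawn here, read from left to right, is a 1,3-dipolar cycloaddition of a diazo compound to an alkyne.

Read the left side atom by atom. The diazo compound `[CH2:2]=[N+:4]=[N-:6]` is a chain of three heavy atoms: C2 is the methylene end, doubly bonded to N4, which bears the formal plus charge, and N4 is doubly bonded to N6, the terminal nitrogen with the formal minus charge. The alkyne `[CH:1]#[C:8]C(C)C` has C8, which bears the isopropyl group, triply bonded to C1, the terminal carbon with its one hydrogen.

Now the right side, `CC(C)[C:8]1=[CH:1][N:6]=[N:4][CH2:2]1`. The two molecules have become one, and the ring drawn there has five atoms: C8, C1, N6, N4 and C2. Two bonds form, C2-C8 and N6-C1. The methylene end is joined to the carbon with the isopropyl group, and the terminal nitrogen to the terminal carbon. N4 gains no new partner and stays bonded to C2 and N6. C2-N4 is drawn double on the left and single on the right, and C8-C1 is drawn triple on the left and double on the right. Neither nitrogen on the right bears a formal charge. C2 keeps both its hydrogens, and C1 keeps its one.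

That much is drawing; the rest must come from the calculation. Here the level is B3LYP-D3(BJ)/def2-SVP in the gas phase, energies are told in electronic energy and a barrier is measured from the complex of the two partners, save where something else is named. The bond orders are of Wiberg's kind, in the IAO basis.

Look at C2-C8 and N6-C1: where do they stand at the opening of the stretch, and at what energy? At 3% of the stretch of the path in which the bonds change, the electronic energy at B3LYP-D3(BJ)/def2-SVP in the gas phase is 11.7 kcal/mol above the complex of the two partners, with C2-C8 at 2.62 Å (bond order 0.07), N6-C1 at 2.60 Å (0.06).

Where does the transition state lie? The transition state is reached at 31% of the stretch of the path in which the bonds change.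

How far have the bond changes come there? Judged by how far the bond changes have come at the transition state, 27% on average (under 40% early, over 60% late), the transition state is early; the per cent of the stretch says where it lies on the way, which is another measure.

How high is that saddle point? The climb to it is a barrier of 19.5 kcal/mol above the complex of the two partners, in electronic energy at B3LYP-D3(BJ)/def2-SVP in the gas phase. And at a second level? Its geometry also carries a barrier of 21.5 kcal/mol above the complex of the two partners, in electronic energy at ωB97M-V/def2-TZVP//B3LYP-D3(BJ)/def2-SVP in the gas phase.

The path has a single stage.

Back to C2-C8 and N6-C1: how long are they near the close of the stretch, and what are their bond orders? At 98% of the stretch of the path in which the bonds change, the electronic energy at B3LYP-D3(BJ)/def2-SVP in the gas phase is 39.5 kcal/mol below the complex of the two partners, with C2-C8 at 1.52 Å (bond order 1.00), N6-C1 at 1.57 Å (1.01).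

The path goes on beyond the point at 98% of that stretch: the energy there is still 10.2 kcal/mol above the minimum at the product end of the path. The calculation finds a -49.7 kcal/mol reaction energy between the minima at the two ends of the path, in electronic energy at B3LYP-D3(BJ)/def2-SVP in the gas phase.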